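A: Read the two reactants as drawn, `[H]/N=[CH:3]/[C:9](=O)[CH:2]=[CH2:1]` and `[H]/N=[C:3](\C)[C:9](=O)[CH:2]=[CH2:1]`. In both, C3 is the imine carbon, double-bonded to nitrogen and single-bonded to the carbonyl carbon C9. C9 carries its oxygen and the vinyl unit made of C2 and C1.

B: And the products?

A: `[H]/N=[CH:3]/[CH2:1][CH:2]=[C:9]=O` and `[H]/N=[C:3](\C)[CH2:1][CH:2]=[C:9]=O`. C9-C3 breaks and C3-C1 forms. C9-C2 rises to a double bond, and C2-C1 drops to a single bond. The reacting atoms make a ring of four at the saddle point.

B: Where does the one change sit?

A: On C3 itself, the atom shared by the breaking bond and the forming bond. One member has hydrogen there, the other a methyl group.

B: What would one say from the structures alone?

A: The forecaster pictured C3 as short of electrons at the saddle point. It reasoned that a methyl group on C3 would donate electron density and stabilise that deficiency. It thought that the methyl group would also weaken the bond from C3 to the carbonyl carbon, and that it would push the reactant up in energy. The forecaster judged that the compact four-centre arrangement would take back part of the benefit. On balance the methyl compound was expected to have the advantage in barrier.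

B: Name the convention before any energy.

A: For all that comes next, energies are given in electronic energy at B3LYP-D3/TZVP in the gas phase, unless something else is named, and a barrier is counted from the reactant as the data set optimised it on its own. The energies are the RGD1 data set's own, at B3LYP-D3/TZVP; the set assigned each saddle point to its reaction with a trained classifier and reports no path followed from any of them at a DFT level; bond orders and charges are ours, at B3LYP-D3(BJ)/def2-SVP on the data set's geometries.

B: Now the two barriers.

A: The calculation gives this result: the barrier in electronic energy at B3LYP-D3/TZVP in the gas phase (above the reactant as the data set optimised it on its own) of the methyl member lies 1.7 kcal/mol above that of the hydrogen member. On which member has the advantage: the blind forecast that the methyl member would have the lower barrier does not hold: the barrier in electronic energy at B3LYP-D3/TZVP in the gas phase (above the reactant as the data set optimised it on its own) for the methyl member, 81.3 kcal/mol, is higher than that for the hydrogen member, 79.6 kcal/mol. On the size of the gap: the blind forecast of 2.0 kcal/mol for the gap by which the methyl member would lie below the other, both barriers taken in electronic energy at B3LYP-D3/TZVP in the gas phase (above the reactant as the data set optimised it on its own), came out 3.7 kcal/mol too large.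

B: The group stands on C3. I ask about the breaking bond at the two saddle points.

A: The calculation finds that C9-C3 at the transition state of the methyl member, 2.07 Å, is longer than that bond at the transition state of the hydrogen member, 1.97 Å.

B: And within each member, how do the two partial bonds of C3 stand to one another?

A: For the hydrogen member, C9-C3 at the transition state of the hydrogen member, 1.97 Å, is shorter than C3-C1, 2.13 Å. For the methyl member, C3-C1 at the transition state of the methyl member, 2.21 Å, is longer than C9-C3, 2.07 Å.

B: Lengths are one thing. What about bond orders?

A: Here the bond orders are of Wiberg's kind, in the IAO basis, at B3LYP-D3(BJ)/def2-SVP on the data set's geometries. By that count the two members are about the same in the share of its change in bond order that C3-C1 has made and the share of its change in bond order that C9-C3 has made, all at the transition state, and the transition state is central in both members.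

B: What of the product side?

A: According to the calculation, the reaction energy in electronic energy at B3LYP-D3/TZVP in the gas phase (between the molecules of the two sides, each as the data set optimised it on its own) for the methyl member, 3.6 kcal/mol, is higher than that for the hydrogen member, 1.6 kcal/mol.

B: That leaves the forming bond compared across the members.

A: The calculation finds that C3-C1 at the transition state of the methyl member, 2.21 Å, is longer than that bond at the transition state of the hydrogen member, 2.13 Å.

B: Does that distance go along with the barrier in this pair?

A: In this pair the lower barrier in electronic energy at B3LYP-D3/TZVP in the gas phase goes with the shorter C3-C1 distance at the transition state.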